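I start from the drawing: `CC(C)C[C@H:2]1[CH:6]=[CH:1][CH2:3]1>>CC(C)C/[CH:2]=[CH:6]\[CH:1]=[CH2:3]`. C2 carries the isobutyl group and one hydrogen. C3 is a bare methylene. C6 and C1 hold the ring double bond, with C6 next to C2 and C1 next to C3. The ring as drawn has four carbons. On the right the chain is open, and the isobutyl group and C1 stand cis across the new double bond at C2 and C6. So I commit to the bond changes. C2-C3 breaks. C2-C6 rises to a double bond. C1-C3 rises to a double bond. C6-C1 drops to a single bond.

The step drawn here, read from left to right, is an electrocyclic ring opening of a cyclobutene.

Now the height of the climb. The forecaster pictured the isobutyl group turning inward toward the new diene. That inward turn should add a penalty to the barrier of a ring with only hydrogens at C2 and C3. The forecaster thought the ring pi bond had to be partly broken before the conjugation could help. The end of the path should lie downhill. Opening the four-membered ring should release energy, and the new conjugation should add to that. The forecaster judged that the cis arrangement would cost a part of this gain.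

I need a number now. Unless something else is named, an energy here is an electronic energy at ωB97M-V/def2-TZVP on geometries from B3LYP-D3(BJ)/def2-SVP in the gas phase, and a barrier is counted from the reactant at its lowest located minimum. For this opening the calculation finds a barrier of 40.7 kcal/mol in electronic energy above the reactant at its lowest located minimum at ωB97M-V/def2-TZVP//B3LYP-D3(BJ)/def2-SVP in the gas phase. The blind forecast of 37.0 kcal/mol for the barrier in electronic energy above the reactant at its lowest located minimum at ωB97M-V/def2-TZVP//B3LYP-D3(BJ)/def2-SVP in the gas phase was 3.7 kcal/mol too low.

I go through the kinds of energy next. The step comes with a barrier of 38.9 kcal/mol in electronic energy with zero-point energy above the reactant at its lowest located minimum at ωB97M-V/def2-TZVP//B3LYP-D3(BJ)/def2-SVP in the gas phase. Next comes a barrier of 38.9 kcal/mol in enthalpy above the reactant at its lowest located minimum at ωB97M-V/def2-TZVP//B3LYP-D3(BJ)/def2-SVP in the gas phase.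

The free energy of activation is the gap in free energy between the saddle point and the reactant.

I write down a barrier of 39.1 kcal/mol in free energy (harmonic, 1 atm) above the reactant at its lowest located minimum at ωB97M-V/def2-TZVP//B3LYP-D3(BJ)/def2-SVP in the gas phase. Changing the standard state brings a barrier of 39.1 kcal/mol in free energy (harmonic, 1 M) above the reactant at its lowest located minimum at ωB97M-V/def2-TZVP//B3LYP-D3(BJ)/def2-SVP in the gas phase. The low modes get their own treatment in a barrier of 39.0 kcal/mol in free energy (low modes after Grimme, 1 atm) above the reactant at its lowest located minimum at ωB97M-V/def2-TZVP//B3LYP-D3(BJ)/def2-SVP in the gas phase. With both changes I have a barrier of 39.0 kcal/mol in free energy (low modes after Grimme, 1 M) above the reactant at its lowest located minimum at ωB97M-V/def2-TZVP//B3LYP-D3(BJ)/def2-SVP in the gas phase.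

Now I keep the geometries and swap the method. On the geometries optimised at B3LYP-D3(BJ)/def2-SVP, the saddle point's and those of the minima on both sides, the barrier in electronic energy above the reactant at its lowest located minimum in the gas phase comes to 37.9 kcal/mol at B3LYP-D3(BJ)/def2-SVP, 36.0 kcal/mol at B3LYP-D3(BJ)/def2-TZVP, 40.4 kcal/mol at M06-2X/6-311+G(d,p), 40.4 kcal/mol at M06-2X/def2-TZVP and 40.7 kcal/mol at ωB97M-V/def2-TZVP. I take the shifts one at a time. Set against B3LYP-D3(BJ)/def2-SVP, B3LYP-D3(BJ)/def2-TZVP//B3LYP-D3(BJ)/def2-SVP lowers the barrier, counted from the reactant at its lowest located minimum, by 1.9 kcal/mol, both in electronic energy in the gas phase. Next, set against B3LYP-D3(BJ)/def2-SVP, M06-2X/6-311+G(d,p)//B3LYP-D3(BJ)/def2-SVP raises the barrier, counted from the reactant at its lowest located minimum, by 2.5 kcal/mol, both in electronic energy in the gas phase. And set against B3LYP-D3(BJ)/def2-SVP, M06-2X/def2-TZVP//B3LYP-D3(BJ)/def2-SVP raises the barrier, counted from the reactant at its lowest located minimum, by 2.5 kcal/mol, both in electronic energy in the gas phase.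

Solvent comes last. Going from the gas phase to a conductor-like polarizable continuum model of acetonitrile at B3LYP-D3(BJ)/def2-SVP, in electronic energy, moves the barrier, counted from the reactant at its lowest located minimum, by 0.1 kcal/mol, which counts as about the same. Then going from the gas phase to the SMD (solvation model based on density) continuum model of acetonitrile at B3LYP-D3(BJ)/def2-SVP, in electronic energy, moves the barrier, counted from the reactant at its lowest located minimum, by 0.3 kcal/mol, which counts as about the same. I check the other solvent too. Going from the gas phase to a conductor-like polarizable continuum model of toluene at B3LYP-D3(BJ)/def2-SVP, in electronic energy, moves the barrier, counted from the reactant at its lowest located minimum, by 0.0 kcal/mol, which counts as about the same. Then going from the gas phase to the SMD (solvation model based on density) continuum model of toluene at B3LYP-D3(BJ)/def2-SVP, in electronic energy, moves the barrier, counted from the reactant at its lowest located minimum, by 0.5 kcal/mol, which counts as about the same.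

Where does the step lead? The path ends at a -7.5 kcal/mol reaction energy in electronic energy between the minima at the two ends of the path at ωB97M-V/def2-TZVP//B3LYP-D3(BJ)/def2-SVP in the gas phase. I note a -10.3 kcal/mol reaction energy in electronic energy between the minima at the two ends of the path at B3LYP-D3(BJ)/def2-SVP in the gas phase. For the two species on their own I write a -9.7 kcal/mol reaction energy in electronic energy between the separate, relaxed molecules of the two sides at ωB97M-V/def2-TZVP//B3LYP-D3(BJ)/def2-SVP in the gas phase. The blind forecast of -9.0 kcal/mol for the reaction energy in electronic energy between the separate, relaxed molecules of the two sides at ωB97M-V/def2-TZVP//B3LYP-D3(BJ)/def2-SVP in the gas phase was 0.7 kcal/mol too high, which counts as a hit.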